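`[Pd+:1](<-[OH:6][B-:5]1([c:2]2ccc(cc2)F)OCCO1)(<-[P:3](C(C)(C)C)(C(C)(C)C)c1ccccc1-c1ccccc1)[c:4]1[n+](onc1-c1ccccc1)[O-]`

Both sides of this step keep the furoxan ring on palladium at C4, its phenyl group on the neighbouring ring carbon, and its oxide oxygen on the ring nitrogen bonded to C4. Both sides also keep the ethylene glycol ring on boron, and O6, with its hydrogen, stays bonded to Pd1 and to B5. The palladium boronate complex turns into a diaryl palladium complex: `[Pd+:1](<-[OH:6][B-:5]1([c:2]2ccc(cc2)F)OCCO1)(<-[P:3](C(C)(C)C)(C(C)(C)C)c1ccccc1-c1ccccc1)[c:4]1[n+](onc1-c1ccccc1)[O-]>>[Pd:1](<-[P:3](c1c(cccc1)-c1ccccc1)(C(C)(C)C)C(C)(C)C)([c:4]1c(no[n+]1[O-])-c1ccccc1)([c:2]1ccc(F)cc1)<-[OH:6][B:5]1OCCO1`. OrbMol v2 (a neural network potential) produced both energies and geometries. Pd1 carries biphenylyl di-tert-butylphosphine through P3. In the drawn start B5 carries the fluorophenyl ring, O6 and both oxygens of its ring, and it bears a negative charge, while palladium bears a positive charge. In the drawn end both charges are gone, and B5 holds oxygen atoms alone. In kind, the step is a transmetalation from a bound boronate. The group that moves is the fluorophenyl ring, with its fluorine on the ring carbon opposite C2. At the start C2 is bound to B5 and already reaches the fourth site on Pd1. Pd1-C2 forms and C2-B5 breaks.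

The drawing leaves several matters open. How far along is the transfer at the saddle? What arrangement do the groups on palladium take there? Does O6 stay on palladium during the transfer? Does the phosphine hold its place? Does boron open out as it gives up the ring? And what does the transfer cost in energy?

The bond lengths answer the question of progress. Pd1-C2 runs from 2.34 Å in the first minimum to 2.15 Å at the transition state and to 2.02 Å in the second minimum. In the first minimum C2-B5 is 1.64 Å, at the transition state 1.92 Å. The angle Pd1-C2-B5 goes from 85° in the first minimum to 77° in the transition structure. The arrangement on the metal comes next. At the transition state the four atoms on Pd1 pair off, C2 across from P3 and O6 across from C4. The angle C4-Pd1-O6 reads 167° at the transition state, against 170° in the first minimum and 166° in the second minimum. The potential imitates ωB97M-V with def2-TZVPD. In the first minimum Pd1-O6 is 2.08 Å, at the transition state 2.12 Å. Pd1-P3 stands at 2.38 Å at the transition state, against 2.34 Å in the first minimum and 2.48 Å in the second minimum. In the first minimum the sum of the three oxygen-boron-oxygen angles at B5 is 324°, at the saddle point 339°, in the second minimum 360°. Energy comes last. Counting starts at the first minimum, with gas-phase electronic energy. The step passes through a saddle point 6.8 kcal/mol above the start. One starting conformer lies behind the barrier. The second minimum sits 8.5 kcal/mol below the first, leaving a barrier of 15.3 kcal/mol for the way back. Only this one step of the cycle was calculated.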